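`C[N:2]1[C:1](=[O:7])[C:4](=O)[CH:9]=[C:3]1C1OCCO1`

Take the drawing at its word and count: N2-C1 and C1-C4 are the two bonds marked to break, and none is drawn as forming, in `C[N:2]1[C:1](=[O:7])[C:4](=O)[CH:9]=[C:3]1C1OCCO1>>C/[N:2]=[C:3](\C1OCCO1)[CH:9]=[C:4]=O.[C-:1]#[O+:7]`. The step drawn here, read from left to right, is a loss of carbon monoxide from a pyrrole-2,3-dione to an imidoylketene.

Check that against the atoms before trusting it. The ring of `C[N:2]1[C:1](=[O:7])[C:4](=O)[CH:9]=[C:3]1C1OCCO1` has five members: N2, C1, C4, C9 and C3. N2 is bound to C1, to C3 and to its methyl group. C1 is the carbonyl carbon that carries O7, and it is bound to N2 on one side and to C4 on the other, so both drawn breaks meet at C1. C4 is bound to C1, to C9 and to an oxygen of its own. C9 carries the one ring hydrogen and stands between C4 and C3. Cut both bonds and C1 leaves the ring with O7 as `[C-]#[O+]`. What stays behind is an open chain, `C/[N:2]=[C:3](/[CH:9]=[C:4]=O)C1OCCO1`, in which the methyl group remains on N2 and the dioxolane ring remains whole on C3. In the drawing of that chain, N2-C3 rises to a double bond, C4-C9 rises to a double bond and C9-C3 drops to a single bond; in the carbon monoxide, C1-O7 rises to a triple bond.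

A drawing carries no energies. An energy needs its convention: the level is B3LYP-D3(BJ)/def2-SVP in the gas phase and the energies are given in electronic energy, unless something else is named; a barrier is counted from the minimum at the reactant end of the path. A bond order needs one too: by bond order is meant the Wiberg bond order in the IAO basis, by charge the IAO charge.

Start at C1, where both breaking bonds meet. What do N2-C1 and C1-C4 look like at the first point worth inspecting? In the calculation, 1% into the stretch of the path in which the bonds change, the electronic energy at B3LYP-D3(BJ)/def2-SVP in the gas phase stands at 7.1 kcal/mol above the minimum at the reactant end of the path; N2-C1 is 1.42 Å long (bond order 1.09), C1-C4 is 1.72 Å long (0.78).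

Where does the transition state lie? On the computed path, the transition state lies at 57% of the stretch of the path in which the bonds change. And N2-C1 and C1-C4 at that saddle point: are they still bonds at all? Here, 57% into the stretch of the path in which the bonds change, the electronic energy at B3LYP-D3(BJ)/def2-SVP in the gas phase stands at 44.6 kcal/mol above the minimum at the reactant end of the path; N2-C1 is 2.06 Å long (bond order 0.34), C1-C4 is 2.32 Å long (0.22). Judged by how far the bond changes have come at the transition state, 73% on average (under 40% early, over 60% late), the transition state is late; the per cent of the stretch says where it lies on the way, which is another measure.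

How high does the ring have to be pushed to reach that saddle point? The climb comes out as a 44.6 kcal/mol barrier in electronic energy above the minimum at the reactant end of the path at B3LYP-D3(BJ)/def2-SVP in the gas phase. Beside it stands a 44.0 kcal/mol barrier in electronic energy above the minimum at the reactant end of the path at ωB97M-V/def2-TZVP//B3LYP-D3(BJ)/def2-SVP in the gas phase. The path runs in one stage.

Is C1 free of N2 and C4 at the far side of the stretch? Along the computed path, 98% into the stretch of the path in which the bonds change, the electronic energy at B3LYP-D3(BJ)/def2-SVP in the gas phase stands at 40.9 kcal/mol above the minimum at the reactant end of the path; N2-C1 is 2.47 Å long (bond order 0.13), C1-C4 is 2.84 Å long (0.03). Careful: the point at 98% of that stretch is not the path's end: its energy stands 3.4 kcal/mol above the minimum at the product end of the path. The calculation gives a reaction energy of 37.5 kcal/mol in electronic energy between the minima at the two ends of the path at B3LYP-D3(BJ)/def2-SVP in the gas phase. With the geometries unchanged, a better level, ωB97M-V/def2-TZVP, gives this step a reaction energy of +29.6 kcal/mol.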